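In `O=C[c:5]1[cH:9][cH:3]o[cH:1]1` a formyl group sits on C5, next to the ring carbon C1, while C3 at the other side of the ring oxygen carries only hydrogen and is joined to C9. In `[O:7]=[CH:4]C1CC1` the carbonyl carbon C4 bears a cyclopropyl ring and is doubly bonded to O7. The product `O=C[C:5]1=[CH:9][C@@H:3]2O[C@H:1]1[O:7][C@H:4]2C1CC1` shows what must happen. C3-C4 forms and C1-O7 forms, C9-C5 rises to a double bond, and C1-C5, C3-C9 and C4-O7 drop to single bonds. C1 ends up bonded to two oxygen atoms, the ring oxygen and O7. The reacting atoms form a ring of six atoms at the transition state, and the path treated is the exo one.

From the structures one would expect a demanding step. The forecaster reasoned that the furan ring must give up its cyclic stabilisation. It reasoned that the formyl group on C5 would draw electron density out of the four-carbon unit. The forecaster judged the aldehyde to be a weakly activated partner, since the cyclopropyl group should donate toward C4 and no acid would assist. For the energy balance, the forecaster argued that two new single bonds should only just repay a strong carbonyl double bond and the lost ring stabilisation.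

A word on conventions comes before any value: energies are given in electronic energy at ωB97M-V/def2-TZVP//B3LYP-D3(BJ)/def2-SVP in the gas phase, unless something else is named, and a barrier is counted from the separated molecules. The calculation gives a 29.2 kcal/mol barrier in electronic energy above the separated molecules at ωB97M-V/def2-TZVP//B3LYP-D3(BJ)/def2-SVP in the gas phase. On the height of the saddle point, the blind forecast of 31.0 kcal/mol for the barrier in electronic energy above the separated molecules at ωB97M-V/def2-TZVP//B3LYP-D3(BJ)/def2-SVP in the gas phase lies 1.8 kcal/mol over the calculated value and counts as a hit. The product side is described by a 4.8 kcal/mol reaction energy in electronic energy between the separate, relaxed molecules of the two sides at ωB97M-V/def2-TZVP//B3LYP-D3(BJ)/def2-SVP in the gas phase. The blind forecast of -3.0 kcal/mol for the reaction energy in electronic energy between the separate, relaxed molecules of the two sides at ωB97M-V/def2-TZVP//B3LYP-D3(BJ)/def2-SVP in the gas phase lies 7.8 kcal/mol under the calculated value.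

The same saddle point can also be counted from another starting point. The two aldehydes form a complex on their approach, and from there the computed climb is a 32.9 kcal/mol barrier in electronic energy above the complex of the two partners at ωB97M-V/def2-TZVP//B3LYP-D3(BJ)/def2-SVP in the gas phase. At the level of the geometries, counted from the complex of the two partners the barrier in electronic energy at B3LYP-D3(BJ)/def2-SVP in the gas phase is 4.6 kcal/mol higher than counted from the separated molecules. One caution: in a basis of this size each partner borrows the other's basis functions once the two are close, which lowers the complex and the transition state by a few kcal/mol against the separated molecules (basis-set superposition).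

The level of theory is the remaining variable: keeping the structures of the saddle point and of the minima on both sides as B3LYP-D3(BJ)/def2-SVP gave them, the barrier in electronic energy above the separated molecules in the gas phase is 28.7 kcal/mol at B3LYP-D3(BJ)/def2-SVP, 33.4 kcal/mol at B3LYP/6-31G(d), 27.5 kcal/mol at B3LYP-D3(BJ)/6-31G(d), 31.8 kcal/mol at B3LYP-D3(BJ)/def2-TZVP and 29.2 kcal/mol at ωB97M-V/def2-TZVP. Against the geometry's own level the shifts are as follows: in electronic energy in the gas phase, the change from B3LYP-D3(BJ)/def2-SVP to B3LYP/6-31G(d)//B3LYP-D3(BJ)/def2-SVP raises the barrier, counted from the separated molecules, by 4.7 kcal/mol. With the dispersion term kept, in electronic energy in the gas phase, the change from B3LYP-D3(BJ)/def2-SVP to B3LYP-D3(BJ)/6-31G(d)//B3LYP-D3(BJ)/def2-SVP lowers the barrier, counted from the separated molecules, by 1.3 kcal/mol. For the triple-zeta basis, in electronic energy in the gas phase, the change from B3LYP-D3(BJ)/def2-SVP to B3LYP-D3(BJ)/def2-TZVP//B3LYP-D3(BJ)/def2-SVP raises the barrier, counted from the separated molecules, by 3.0 kcal/mol.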